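The forecaster could see two drawn structures, the list of bonds that change, and the method to be used; it could see no energy, no distance and no bond order. The open chain is `[H]/[N:4]=[CH:5]/[C:8](N)=[CH:1]\C`. In it N4 is doubly bonded to C5, C5 is singly bonded to C8, and C8 is doubly bonded to C1. C8 carries an amino group and C1 carries a methyl group. The product is `C[C@H:1]1[NH:4][CH:5]=[C:8]1N`, a four-membered ring. To get there, C1-N4 forms. In the drawings C8-C1 drops to a single bond, C8-C5 rises to a double bond, and C5-N4 drops to a single bond. Nothing leaves and nothing is added, so the step is a plain ring closure of the chain onto itself.

From these drawings the forecaster reasoned that the closure would have to give up the conjugation of the open chain. It reasoned that the two ends would have to twist before their lobes could overlap end-on. The forecaster thought the small ring would be costly to build, so it expected the product to lie above the open chain in energy. The forecaster concluded that the transition state should therefore look like the product, with the new bond already developed and the ends rotated toward their ring positions. For the length of the forming bond, the forecaster argued that a carbon-nitrogen contact should be somewhat tighter than an all-carbon one because nitrogen would be the smaller atom. The forecaster judged that the amino group should steady the open chain and that this should push the barrier up.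

Now to the computed path. Its saddle point is a ring of four reacting atoms, C1, N4, C5 and C8, and it carries a single imaginary frequency of 708i cm-1. The optimised structure has C1-N4 at 2.05 Å at the transition state. On that distance, the forecast of 2.05 Å for C1-N4 was exactly right, which counts as a hit. The closed ring then has C1-N4 at 1.51 Å at the product end of the path.

The next question is how high this point lies. A word on conventions: what follows is electronic energy at M06-2X/def2-TZVP on geometries from B3LYP-D3(BJ)/def2-SVP in the gas phase wherever nothing else is named, with each barrier counted from the minimum at the reactant end of the path. The ring itself costs a 16.2 kcal/mol reaction energy in electronic energy between the minima at the two ends of the path at M06-2X/def2-TZVP//B3LYP-D3(BJ)/def2-SVP in the gas phase. Getting over the top takes a barrier in electronic energy above the minimum at the reactant end of the path at M06-2X/def2-TZVP//B3LYP-D3(BJ)/def2-SVP in the gas phase that comes to 53.2 kcal/mol. The blind forecast of 42.0 kcal/mol for the barrier in electronic energy above the minimum at the reactant end of the path at M06-2X/def2-TZVP//B3LYP-D3(BJ)/def2-SVP in the gas phase was 11.2 kcal/mol too low.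

What remains is how far the bonds have come at the top. For this, bond orders are Wiberg bond orders in the IAO basis and charges are IAO charges, at B3LYP-D3(BJ)/def2-SVP. The calculation finds a C1-N4 bond order of 0.58 at the transition state, and C1-N4 stands at 56% of its change in bond order. Around the rest of the ring stand a C8-C1 bond order of 1.23, a C8-C5 bond order of 1.46 and a C5-N4 bond order of 1.42. Along the whole way, the path has a single stage. As to where the saddle point sits between the two ends, the blind forecast that the transition state would be late does not hold: this is a central transition state.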